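`[CH3:7][OH:6].C[C:4](CCC#N)=[O:8]>>[CH2:7]=[O:6].C[C@H:4](CCC#N)[OH:8]`

`[CH3:7][OH:6].CC(C)OC[C:4](C)=[O:8]>>[CH2:7]=[O:6].CC(C)OC[C@H:4](C)[OH:8]`

The two reactions drawn here belong to one class: read from left to right, each is an uncatalysed transfer of two hydrogens from an alcohol to a carbonyl group.

In both the cyanomethyl member and the isopropoxy member, the alcohol is methanol, with H6 on O6 and H7 on C7, and its partner is a methyl ketone whose carbonyl group joins C4 to O8. Two bonds form, H7-C4 and H6-O8, and two break, H7-C7 and O6-H6. H7 passes from carbon to carbon, and H6 from oxygen to oxygen. C7-O6 rises to a double bond, and C4-O8 drops to a single bond. In each ketone, C4 also carries a methyl group and a methylene carbon. The one changed group is bonded to that methylene carbon: a cyanomethyl group in the cyanomethyl member, its chain ending in a cyano group, and an isopropoxy group, attached through its oxygen, in the isopropoxy member. The changed group is therefore one atom away from C4, on a carbon next to a reacting atom, and none of its own atoms gains or loses a bond. Methanol becomes formaldehyde in both reactions. Each ketone becomes a secondary alcohol, in which C4 bears the former H7 and the hydroxyl group made up of O8 and the former H6.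

One set of geometries, from B3LYP-D3(BJ)/def2-SVP, serves both levels; the kind of energy and the medium stay the same throughout: electronic energy, in the gas phase; a gap is called only where it is larger than 1.0 kcal/mol; the zero of both barriers is the separated molecules.

For the cyanomethyl member the barrier at B3LYP-D3(BJ)/def2-SVP is 23.3 kcal/mol, for the isopropoxy member it is 22.0 kcal/mol; the isopropoxy member's is the lower by 1.3 kcal/mol.

At B3LYP-D3(BJ)/def2-TZVP the calculation gives 28.8 kcal/mol for the cyanomethyl member and 27.5 kcal/mol for the isopropoxy member; the gap is 1.3 kcal/mol, and the lower barrier is the isopropoxy member's.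

The cyanomethyl member's barrier moves by +5.5 kcal/mol from B3LYP-D3(BJ)/def2-SVP to B3LYP-D3(BJ)/def2-TZVP, the isopropoxy member's by +5.5 kcal/mol; the gap, the isopropoxy member's barrier less the cyanomethyl member's, stays at -1.3 kcal/mol: unchanged to the tenth.

Over 250 counted pairs, made of 226 reactions of this class, the sizes of the moves have these medians: 5.5 kcal/mol for a barrier, 0.4 kcal/mol for a gap; for eight of ten gaps the move is 0.8 kcal/mol or less; where the gap is called at B3LYP-D3(BJ)/def2-SVP, in 136 pairs, the order holds at B3LYP-D3(BJ)/def2-TZVP in 104, turns in none and is too close to call in 32; this pair is among those counted.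

For a further pair of this class, carry the gap over from B3LYP-D3(BJ)/def2-SVP to B3LYP-D3(BJ)/def2-TZVP unchanged and allow 0.8 kcal/mol, which covers eight cases of ten; a barrier by itself moves by 5.5 kcal/mol in the median, at least twice as far as a gap (0.4 kcal/mol); these numbers leave aside how near either level comes to the truth.

This pair's own move of the gap, 0.0 kcal/mol, lies within the 0.8 kcal/mol that covers eight cases of ten; the isopropoxy member has the lower barrier at B3LYP-D3(BJ)/def2-SVP and at B3LYP-D3(BJ)/def2-TZVP alike: the order holds.

How often such an estimate holds was counted on some computed cases of the class; for further cases it may hold less often.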